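`C[S@+]([O-])c1c[c:5](F)[c:6]([NH:1][C:7]([C:2]2=[N:4]OC3(CCN(c4nc(-c5ccccc5)no4)CC3)C2)=[O:8])cc1F`

A: An isoxazoline shares its spiro carbon with a piperidine, the piperidine nitrogen carries an oxadiazole, and the oxadiazole carries a phenyl ring. At the far end, C2 of the isoxazoline bears the carbonyl carbon C7, and N1 links C7 to C6 of a benzene ring that holds fluorines and a methylsulfinyl group. `C[S@+]([O-])c1c[c:5](F)[c:6]([NH:1][C:7]([C:2]2=[N:4]OC3(CCN(c4nc(-c5ccccc5)no4)CC3)C2)=[O:8])cc1F`

B: The part that moves is C7-N1. The step is a rotation around the bond from carbon to nitrogen in an N-aryl amide. N1 holds H1 and C6, and C7 holds O8 and C2. The geometries and energies were produced by OrbMol v2, which is a neural network potential.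

A: In the starting form C6 stands on the side of O8, and in the final form H1 does. Tell me the forecast before the results.

B: The forecaster took the starting form for the ordinary secondary amide, held by small contacts: H1 touched N4 and the fluorine on C5, and the ring hydrogen ortho to N1 leaned toward O8 and kept the aryl ring in the amide plane. Turning about C7-N1, the forecaster reasoned, broke the overlap between the nitrogen lone pair and the carbonyl. The electron-poor aryl ring already drew on that lone pair and pushed the barrier down, while the electron-withdrawing imine-type acyl carbon demanded more donation and pushed it up. The forecaster let these roughly cancel, which left a barrier a little below that of a simple alkyl amide, plus a small amount for the lost contacts. The final form put the aryl ring beside the isoxazoline and out of plane, without those contacts and with added dipole repulsion, and the forecaster placed it above the starting form. At the top of the barrier, the forecaster pictured C7-N1 losing its partial double bond and stretching, with N1 pyramidalised.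

A: Values are gas-phase electronic energy, measured from the first minimum, if nothing else is said. The computation shows a barrier of 19.1 kcal/mol in electronic energy. The barrier comes from a single starting conformer. The guess for the barrier in electronic energy, 17.0 kcal/mol, proved 2.1 kcal/mol too low.

B: Alongside stands 19.0 kcal/mol as the free energy of activation at 298 K (Grimme's treatment of low modes). The same saddle leaves 13.0 kcal/mol in electronic energy for the reverse step. The end lies 6.1 kcal/mol above the start in electronic energy. For end minus start in electronic energy the guess was 5.0 kcal/mol, 1.1 kcal/mol too low. The free energy of the step at 298 K comes to 6.4 kcal/mol.

A: Now the geometry. In the starting form C7-N1 is 1.36 Å, at the top of the barrier 1.44 Å, in the final form 1.37 Å. The guess for the axis at the transition state, 1.43 Å, proved 0.01 Å too short. In the starting form the sum of the three bond angles at N1 is 360°, at the top of the barrier about 345°, in the final form 359°.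

B: The distance H1···N4 is 2.3 Å in the starting form, 3.3 Å at the top of the barrier and 3.8 Å in the final form. The group joined through C6-N1 turns as well. The tilt about C6-N1, counted from flat, reads about 35° at the top of the barrier, against about 0° in the starting form and about 45° in the final form. At the top of the barrier both groups on N1 lean toward O8, one on each face of the carbonyl plane. In the starting form the torsion angle O8-C7-N1-H1 is about 180°, at the top of the barrier 67°, in the final form about 5°. The potential was trained to match ωB97M-V with def2-TZVPD.

A: At the top of the barrier the dihedral angle O8-C7-N1-C6 comes to -67°; it is about 0° in the starting form and about -165° in the final form. Just one of the two ways over the top was followed.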